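Question: in the step `OC[C@H:9]([C:1]#[CH:7])[OH:3]>>OC[CH:9]=[C:1]=[CH:7][OH:3]`, which bonds change, what does the transition state look like, and how high is the barrier?

Read the structures as drawn. In the reactant `[CH:7]#[C:1][C@H:9]([OH:3])CO`, C9 is a saturated carbon that bears four things: a hydrogen, the hydroxyl oxygen O3, a hydroxymethyl group and the alkyne carbon C1. C1 is triply bonded to C7, the terminal carbon, which bears one hydrogen. In the product `[OH:3][CH:7]=[C:1]=[CH:9]CO` the hydroxyl group sits on C7, and the three carbons C9, C1 and C7 make up an allene. So O3-C7 forms and C9-O3 breaks. C1-C7 drops to a double bond, and C9-C1 rises to a double bond. The four reacting atoms C9, C1, C7 and O3 close a ring of four at the transition state.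

The forecaster reasoned that a four-membered arrangement with oxygen bridging a nearly linear carbon frame would be difficult to reach. It reasoned that no catalyst or proton shuttle would ease the shift, and that the hydroxymethyl group could do little for positive character at C9. The forecaster judged C7 a poor acceptor for a neutral hydroxyl oxygen, so it expected a barrier typical of an uncatalysed thermal hydroxyl shift. The forecaster assumed that the product would be the less stable side, so it expected the old bond to oxygen to be extensively stretched. It expected the new contact to remain distant from its final length, and it expected the breaking bond to be the more advanced of the two.

Bond orders (Wiberg, IAO basis) and IAO charges are ours, at B3LYP-D3(BJ)/def2-SVP on the geometries of the data set of Grambow, Pattanaik and Green, as is any energy named at that level. The saddle point and the energies at ωB97X-D3/def2-TZVP are that set's own: enthalpies in the gas phase, each side as the set optimised it. The set checked that the motion of the imaginary mode fits the bonds that change, and it reports no path followed down from the saddle point.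

How long are the two bonds to oxygen in the ring? The calculation gives 1.68 Å for O3-C7 and 1.71 Å for C9-O3 at the transition state. For reference, it gives C9-O3 measuring 1.42 Å in the reactant and O3-C7 measuring 1.37 Å in the product. On the forming bond: the blind forecast of 1.96 Å for O3-C7 at the transition state is 0.28 Å longer than the calculated value. On the breaking bond: the forecast of 2.02 Å for C9-O3 is 0.31 Å longer than the calculated value.

How far has each come? In shares of bond order, O3-C7 stands at 56% of its change in bond order, and C9-O3 stands at 38% of its change in bond order. On the two changing bonds: the blind forecast that C9-O3 would be further along than O3-C7 at the transition state has the numbers leaning against it: the shares of bond order put O3-C7 ahead, though the lead is not wide enough on every measure for a firm call. On where the transition state stands between the two sides: the saddle point is central.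

How high is the climb? The calculation gives a 68.0 kcal/mol barrier above the reactant. On this height: the blind forecast of 52.0 kcal/mol for the barrier lies 16.0 kcal/mol under the calculated value. For the two sides the calculation gives a reaction energy of -2.0 kcal/mol. At this level, the forecaster's assumption that the product would be the less stable side does not hold. The way back has a reverse barrier of 70.0 kcal/mol above the product.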